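`C[Si](C)(C)[C:5]1=[CH:4][CH2:8][C:3](=O)[O:9][C@@H:7]1C`

Notes to self on this step. C5 carries the trimethylsilyl group and has a double bond to C4. C7, bonded to C5, carries a methyl group and the ring oxygen O9. C3 is the carbonyl carbon, bonded to O9 and to the methylene carbon C8, and C8 is bonded to C4. The ring as drawn has six members.

The reaction as drawn: `C[Si](C)(C)[C:5]1=[CH:4][CH2:8][C:3](=O)[O:9][C@@H:7]1C>>C[Si](C)(C)/[C:5](=[CH:7]/C)[CH:4]=[CH2:8].O=[C:3]=[O:9]`.

As drawn, from left to right, this step is a retro-hetero-Diels-Alder loss of carbon dioxide from a 3,6-dihydro-2-pyranone to a diene.

Reading the labels: C8-C3 breaks and C7-O9 breaks. C8-C4 rises to a double bond, C5-C7 rises to a double bond and O9-C3 rises to a double bond, while C4-C5 drops to a single bond. What leaves is carbon dioxide, and the silyl group stays on the diene.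

How high should the climb be? The forecaster reasoned that the stability of the leaving carbon dioxide should ease the step. The forecaster judged that fairly forcing heating would still be needed. The silyl group on C5 was thought to ease the climb somewhat. The forecaster reasoned that the overall balance would trade two sigma bonds for a strong carbon-oxygen double bond and a conjugated diene, and that it would run downhill.

Unless something else is named, an energy here is an electronic energy at ωB97M-V/def2-TZVP on geometries from B3LYP-D3(BJ)/def2-SVP in the gas phase, and a barrier is counted from the reactant at its lowest located minimum. For the saddle point the calculation finds a 49.0 kcal/mol barrier in electronic energy above the reactant at its lowest located minimum at ωB97M-V/def2-TZVP//B3LYP-D3(BJ)/def2-SVP in the gas phase. The blind forecast of 36.0 kcal/mol for the barrier in electronic energy above the reactant at its lowest located minimum at ωB97M-V/def2-TZVP//B3LYP-D3(BJ)/def2-SVP in the gas phase lies 13.0 kcal/mol under the calculated value.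

Now the kinds of energy. Zero-point energy is the vibrational energy a molecule keeps even in its lowest vibrational state. Next comes a 46.1 kcal/mol barrier in electronic energy with zero-point energy above the reactant at its lowest located minimum at ωB97M-V/def2-TZVP//B3LYP-D3(BJ)/def2-SVP in the gas phase. Then stands a 46.5 kcal/mol barrier in enthalpy above the reactant at its lowest located minimum at ωB97M-V/def2-TZVP//B3LYP-D3(BJ)/def2-SVP in the gas phase. After that comes a 45.2 kcal/mol barrier in free energy (harmonic, 1 atm) above the reactant at its lowest located minimum at ωB97M-V/def2-TZVP//B3LYP-D3(BJ)/def2-SVP in the gas phase. The low modes take their turn with a 45.5 kcal/mol barrier in free energy (low modes after Grimme, 1 atm) above the reactant at its lowest located minimum at ωB97M-V/def2-TZVP//B3LYP-D3(BJ)/def2-SVP in the gas phase. The standard state comes at the end of this list, with a 45.2 kcal/mol barrier in free energy (harmonic, 1 M) above the reactant at its lowest located minimum at ωB97M-V/def2-TZVP//B3LYP-D3(BJ)/def2-SVP in the gas phase and a 45.5 kcal/mol barrier in free energy (low modes after Grimme, 1 M) above the reactant at its lowest located minimum at ωB97M-V/def2-TZVP//B3LYP-D3(BJ)/def2-SVP in the gas phase.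

Now the same structures under other methods. On the geometries optimised at B3LYP-D3(BJ)/def2-SVP, the saddle point's and those of the minima on both sides, the barrier in electronic energy above the reactant at its lowest located minimum in the gas phase comes to 42.5 kcal/mol at B3LYP-D3(BJ)/def2-SVP, 42.6 kcal/mol at B3LYP/6-31G(d), 48.9 kcal/mol at M06-2X/6-311+G(d,p), 52.1 kcal/mol at M06-2X/6-31G(d) and 49.0 kcal/mol at ωB97M-V/def2-TZVP. Taken one at a time, set against B3LYP-D3(BJ)/def2-SVP, B3LYP/6-31G(d)//B3LYP-D3(BJ)/def2-SVP moves the barrier, counted from the reactant at its lowest located minimum, by 0.1 kcal/mol, which counts as about the same, both in electronic energy in the gas phase. Next, set against B3LYP-D3(BJ)/def2-SVP, M06-2X/6-311+G(d,p)//B3LYP-D3(BJ)/def2-SVP raises the barrier, counted from the reactant at its lowest located minimum, by 6.3 kcal/mol, both in electronic energy in the gas phase. And for the smaller basis, set against B3LYP-D3(BJ)/def2-SVP, M06-2X/6-31G(d)//B3LYP-D3(BJ)/def2-SVP raises the barrier, counted from the reactant at its lowest located minimum, by 9.5 kcal/mol, both in electronic energy in the gas phase.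

Continuum solvent comes in at the end. For the first solvent, going from the gas phase to a conductor-like polarizable continuum model of acetonitrile at B3LYP-D3(BJ)/def2-SVP, in electronic energy, lowers the barrier, counted from the reactant at its lowest located minimum, by 2.2 kcal/mol. Its second model is the next entry: going from the gas phase to the SMD (solvation model based on density) continuum model of acetonitrile at B3LYP-D3(BJ)/def2-SVP, in electronic energy, lowers the barrier, counted from the reactant at its lowest located minimum, by 1.6 kcal/mol. Then the other solvent: going from the gas phase to a conductor-like polarizable continuum model of toluene at B3LYP-D3(BJ)/def2-SVP, in electronic energy, lowers the barrier, counted from the reactant at its lowest located minimum, by 1.1 kcal/mol. Its second model closes the list: going from the gas phase to the SMD (solvation model based on density) continuum model of toluene at B3LYP-D3(BJ)/def2-SVP, in electronic energy, moves the barrier, counted from the reactant at its lowest located minimum, by 0.7 kcal/mol, which counts as about the same.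

Where does the step lead? The step comes out with a 3.2 kcal/mol reaction energy in electronic energy between the minima at the two ends of the path at B3LYP-D3(BJ)/def2-SVP in the gas phase. A second figure is a 4.6 kcal/mol reaction energy in electronic energy between the minima at the two ends of the path at ωB97M-V/def2-TZVP//B3LYP-D3(BJ)/def2-SVP in the gas phase. A third is a 7.5 kcal/mol reaction energy in electronic energy between the separate, relaxed molecules of the two sides at ωB97M-V/def2-TZVP//B3LYP-D3(BJ)/def2-SVP in the gas phase. The blind forecast of -8.0 kcal/mol for the reaction energy in electronic energy between the separate, relaxed molecules of the two sides at ωB97M-V/def2-TZVP//B3LYP-D3(BJ)/def2-SVP in the gas phase lies 15.5 kcal/mol under the calculated value.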